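`C[C:2](/[N:3]=[CH:8]\N)=[CH:5]\O`

Bonds to sort out for this one, by label: C5-C8, C2-C5, C2-N3 and C8-N3, all in `C[C:2](/[N:3]=[CH:8]\N)=[CH:5]\O>>C[C:2]1=[N:3][CH:8](N)[CH:5]1O`. In this step a carbon-carbon bond forms, a carbon-nitrogen single bond becomes a double bond, a carbon-carbon double bond becomes a single bond and a carbon-nitrogen double bond becomes a single bond; the steps of its class, steps that start from one molecule, taken from a public data set and computed anew, all share this pattern of bonds between the same elements. For the class it counts which bonds change and which of them share an atom, nothing else in the molecule; no member has more than 10 non-hydrogen atoms. The reactant `C[C:2](=[CH:5]\O)/[N:3]=[CH:8]\N` is a single open-chain molecule with no ring anywhere. Its reacting atoms lie in a row, C5, C2, N3, C8, with a carbon-carbon double bond between C5 and C2, a carbon-nitrogen double bond between N3 and C8, and the single bond C2-N3 joining the two. C5 carries a hydroxyl group and a hydrogen, which makes that end an enol. C2 carries a methyl group. C8, at the far end, carries an amino group and a hydrogen, and N3 has no substituent of its own. The two chain ends, C5 and C8, are the atoms that join: C5-C8 forms. C2-C5 drops to a single bond, C8-N3 drops to a single bond, and C2-N3 rises to a double bond. At the saddle point the reacting atoms form a ring of four atoms. The product `C[C:2]1=[N:3][CH:8](N)[CH:5]1O` has a new four-membered ring of C2, N3, C8 and C5, with C2-N3 as its one double bond; C5 now bears the hydroxyl group and C8 the amino group on a ring carbon with two ring bonds each. Geometries from B3LYP-D3(BJ)/def2-SVP; on them electronic energies in the gas phase, barriers from the minimum at the reactant end of the path. This step's barrier reads 47.4 kcal/mol at B3LYP/def2-SVP and 47.3 kcal/mol at B3LYP-D3(BJ)/def2-SVP, a move by -0.1 kcal/mol. Over 289 steps of the class, computed alike, that change has a median of -0.3 kcal/mol; its middle eight tenths run from -0.8 kcal/mol to +0.1 kcal/mol: this step lies inside that span. In the median the class hardly moves, by -0.3 kcal/mol: what matters is the allowance; for a next step computed alike expect the barrier at B3LYP-D3(BJ)/def2-SVP within 0.5 kcal/mol of its barrier at B3LYP/def2-SVP plus the class's median: eight of ten or more of the counted steps lay inside. With nothing added this step's barriers at B3LYP/def2-SVP and at B3LYP-D3(BJ)/def2-SVP lie 0.1 kcal/mol apart; once the median is added the distance is 0.2 kcal/mol (the sum: 47.1 kcal/mol): within the allowance; here the barrier at B3LYP/def2-SVP taken as it is lies nearer than the sum. This step is one of the 289 steps counted.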